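Let me look at the step: `C/[CH:6]=[CH:2]/[CH:8]=[CH2:3].Clc1cccc(C[CH:4]=[O:9])c1>>C[C@@H:6]1[CH:2]=[CH:8][CH2:3][C@@H:4](Cc2cccc(Cl)c2)[O:9]1`. C6 carries a methyl group and sits at one end of the diene. C3 is the bare methylene end. C4 is the aldehyde carbon, double-bonded to O9, and it carries a methylene that leads to a chlorinated benzene ring.

The step drawn here, read from left to right, is a hetero-Diels-Alder reaction of a diene with a heterodienophile.

I commit to the bonds. C3-C4 forms. C6-O9 forms. C4-O9 drops to a single bond. C3-C8 drops to a single bond. C2-C6 drops to a single bond. C8-C2 rises to a double bond. The product ring has six atoms.

What would one expect from these structures? The forecaster reasoned that an unactivated aliphatic aldehyde would be a poor partner for the diene. It argued that no Lewis acid and no withdrawing group would be there to help. The forecaster pictured a gas-phase transition state with a lot of charge separation. It expected a barrier above that of an all-carbon cycloaddition of like substitution. For the energy of reaction, the forecaster reasoned that two pi bonds would be traded for two single bonds. It expected the strong carbonyl pi bond to make the step release less energy than a carbon-only cycloaddition.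

How high is the climb? Before any energy I fix my terms: unless the sentence names something else, read every energy as electronic energy at ωB97M-V/def2-TZVP on geometries from B3LYP-D3(BJ)/def2-SVP in the gas phase and every barrier as measured from the separated molecules. This step's numbers are for its exo transition state, which lies above the endo one. The calculation gives a 21.0 kcal/mol barrier at ωB97M-V/def2-TZVP//B3LYP-D3(BJ)/def2-SVP in the gas phase, in electronic energy, above the separated molecules.

The blind forecast of 30.0 kcal/mol for the barrier in electronic energy above the separated molecules at ωB97M-V/def2-TZVP//B3LYP-D3(BJ)/def2-SVP in the gas phase came out 9.0 kcal/mol too high.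

Now I keep the structures and change the level. One set of structures, the saddle point and the minima on both sides as optimised at B3LYP-D3(BJ)/def2-SVP, gives a barrier in electronic energy above the separated molecules in the gas phase of 14.5 kcal/mol at B3LYP-D3(BJ)/def2-SVP, 25.9 kcal/mol at B3LYP/6-31G(d), 21.6 kcal/mol at M06-2X/def2-TZVP, 22.5 kcal/mol at ωB97X-D/def2-TZVP and 21.0 kcal/mol at ωB97M-V/def2-TZVP.

I take the shifts against the geometry's own level in turn. In electronic energy in the gas phase, the change from B3LYP-D3(BJ)/def2-SVP to B3LYP/6-31G(d)//B3LYP-D3(BJ)/def2-SVP raises the barrier, counted from the separated molecules, by 11.4 kcal/mol. In electronic energy in the gas phase, the change from B3LYP-D3(BJ)/def2-SVP to M06-2X/def2-TZVP//B3LYP-D3(BJ)/def2-SVP raises the barrier, counted from the separated molecules, by 7.1 kcal/mol. In electronic energy in the gas phase, the change from B3LYP-D3(BJ)/def2-SVP to ωB97X-D/def2-TZVP//B3LYP-D3(BJ)/def2-SVP raises the barrier, counted from the separated molecules, by 8.0 kcal/mol.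

Last I swap the medium, one continuum at a time. At B3LYP-D3(BJ)/def2-SVP, in electronic energy, a conductor-like polarizable continuum model of toluene in place of the gas phase raises the barrier, counted from the separated molecules, by 1.2 kcal/mol. At B3LYP-D3(BJ)/def2-SVP, in electronic energy, the SMD (solvation model based on density) continuum model of toluene in place of the gas phase raises the barrier, counted from the separated molecules, by 2.0 kcal/mol. At B3LYP-D3(BJ)/def2-SVP, in electronic energy, a conductor-like polarizable continuum model of acetonitrile in place of the gas phase raises the barrier, counted from the separated molecules, by 2.0 kcal/mol. At B3LYP-D3(BJ)/def2-SVP, in electronic energy, the SMD (solvation model based on density) continuum model of acetonitrile in place of the gas phase raises the barrier, counted from the separated molecules, by 2.5 kcal/mol.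

Where does the step lead? I get a reaction energy of -22.8 kcal/mol at B3LYP-D3(BJ)/def2-SVP in the gas phase, in electronic energy, between the minima at the two ends of the path. I also find a reaction energy of -26.1 kcal/mol at ωB97M-V/def2-TZVP//B3LYP-D3(BJ)/def2-SVP in the gas phase, in electronic energy, between the minima at the two ends of the path. The step ends with a reaction energy of -29.2 kcal/mol at ωB97M-V/def2-TZVP//B3LYP-D3(BJ)/def2-SVP in the gas phase, in electronic energy, between the separate, relaxed molecules of the two sides.

The blind forecast of -16.0 kcal/mol for the reaction energy in electronic energy between the separate, relaxed molecules of the two sides at ωB97M-V/def2-TZVP//B3LYP-D3(BJ)/def2-SVP in the gas phase came out 13.2 kcal/mol too high.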